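In `COC[CH2:3][OH:7].CC(C)[CH:6]=[O:9]>>COC[CH:3]=[O:7].CC(C)[CH2:6][OH:9]`, the alcohol on the left has a hydroxyl group at C3, made up of O7 and H7, and C3 also bears H3, a second hydrogen and a methylene group that links it to a methoxy group. The carbonyl partner is an aldehyde: C6 is double-bonded to O9 and bears one hydrogen and the central carbon of an isopropyl group. The step drawn here, read from left to right, is an uncatalysed transfer of two hydrogens from an alcohol to a carbonyl group. Between the two carbons, the H3-C3 bond breaks and the H3-C6 bond forms. Between the two oxygens, the O7-H7 bond breaks and the H7-O9 bond forms. The C3-O7 bond rises to a double bond, and the C6-O9 bond drops to a single bond. The product formed from the alcohol is an aldehyde with one hydrogen on C3; the product formed from the aldehyde is a primary alcohol with H3 and a second hydrogen on C6 and with the former H7 on O9. Measured from the separated molecules, the two barriers share one level, B3LYP-D3(BJ)/def2-SVP in the gas phase, which also gave geometries and harmonic frequencies; in this class two molecules meet at the saddle point. The energy that vibrations keep at absolute zero, the zero-point energy, differs between starting point and saddle point: that difference is added to the electronic barrier. -3.0 kcal/mol: that is the correction of this step, whose barrier is 20.5 kcal/mol in electronic energy and 17.5 kcal/mol with zero-point energy. In the 131 steps counted for this class the median correction is -2.4 kcal/mol, four in five from -2.9 kcal/mol to -2.0 kcal/mol; this step's correction lies under that range. For a further step of the class: its electronic barrier less 2.4 kcal/mol, margin 0.5 kcal/mol: enough in at least four of five counted steps. On this step the rule predicts 18.1 kcal/mol, the calculation finds 17.5 kcal/mol, 0.6 kcal/mol away, outside the margin. B3LYP-D3(BJ)/def2-SVP puts this step's electronic barrier too low: on the same geometries ωB97M-V/def2-TZVP gives 29.1 kcal/mol.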